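How far along its path does the saddle point of this step lie, and where does that stand among the steps of its class?

At the reactant end of the path, before any bond has started to change, there are two molecules, an alkyne and a borane, each with all its bonds as drawn. The reaction as drawn is `c1cc(C[C:1]#[CH:8])co1.C[BH:6]C>>C[B:6](C)/[CH:8]=[CH:1]/Cc1ccoc1`. The step drawn here, read from left to right, is a hydroboration of an alkyne by a free monomeric borane, boron and hydrogen adding to one side over four centres.

The alkyne is `c1cc(C[C:1]#[CH:8])co1`. Its triple bond joins C1 and C8. C8 is the terminal carbon and carries one hydrogen of its own. C1 is the internal carbon and carries a methylene group, which links it to a furan ring. That ring has five atoms, four carbons and one oxygen, and the methylene group stands on a ring carbon with one other carbon between it and the oxygen.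

The borane is `C[BH:6]C`. B6 carries two methyl groups and the hydrogen H6, and these three are all that it carries. No atom in either molecule bears a formal charge.

Now the account of the step, read off the two ends. B6 ends up on C8, the terminal carbon, so C8-B6 forms. H6 ends up on C1, the internal carbon, so C1-H6 forms. B6-H6 breaks. C8-C1 is drawn triple in the alkyne and double in the product, `C[B:6](C)/[CH:8]=[CH:1]/Cc1ccoc1`. In that product C8 carries B6 and its own hydrogen, C1 carries the former H6 and the methylene group, and B6 still carries both methyl groups. Across the double bond, as drawn, B6 and the methylene group stand trans to each other. The furan ring and its methylene group are drawn alike at both ends, and none of their bonds stands among the three that form or break. The reacting atoms are thus C8, C1, B6 and H6, with the methylene group on C1, the two methyl groups on B6 and one hydrogen on C8 as their neighbours.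

Energies are electronic, at B3LYP-D3(BJ)/def2-SVP in the gas phase, counted from the complex of the two partners; how far a bond has come means the share made of its change in Wiberg bond order between the path's two ends. The barrier comes to 5.3 kcal/mol, the reaction energy to -49.4 kcal/mol. At the saddle point C8-B6 measures 1.78 Å (bond order 0.54), C1-H6 measures 1.88 Å (bond order 0.11) and B6-H6 measures 1.24 Å (bond order 0.78). The 92 steps of its class, computed alike, have a median of 28% for how far the three forming and breaking bonds have come at the saddle point, and eight of ten lie between 21% and 34%; here it is 26% on the mean: this step lies inside that span. Halved at the median of their reaction energies, -48.9 kcal/mol, these steps show a median of 26% at the saddle points of the more downhill half and of 29% in the other half: 3 points apart, the more downhill half the less far along, but step by step the tie is weak (a correlation of +0.27 between reaction energy and progress; under +0.50): in this class the two halves do not part clearly; this step is of the more downhill half. Three classes, computed alike and ordered by their median reaction energies, each with that median and, behind it, the median of how far the bonds have come at its saddle points: this step's own class, 92 steps: -48.9 kcal/mol, 28%; 179 steps of the kind a [4+2] cycloaddition of an alpha-oxoketene with a carbonyl compound to a 1,3-dioxin-4-one: -23.6 kcal/mol, 23%; 133 steps of the kind an uncatalysed transfer of two hydrogens from an alcohol to a carbonyl group: +6.0 kcal/mol, 51%. A next step of this step's class has 7 points to allow for around the class's median: eight of ten or more of its steps keep within that.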